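The reaction as drawn is `Cl[C:4]#[N+:6][O-:2].O=C(c1ccco1)[CH:9]=[CH2:7]>>O=C(c1ccco1)[C@@H:9]1[O:2][N:6]=[C:4](Cl)[CH2:7]1`.

As drawn, from left to right, this step is a 1,3-dipolar cycloaddition of a nitrile oxide to an alkene.

The groups on and next to the reacting atoms can be read directly from the structures. In the nitrile oxide `[O-:2][N+:6]#[C:4]Cl`, a chlorine atom sits on C4, and that carbon is joined by a triple bond to N6, which carries O2. As drawn, N6 bears a formal positive charge and O2 a formal negative one. In the alkene `[CH2:7]=[CH:9]C(=O)c1ccco1`, the double bond runs between C7 and C9. C7 is a methylene end with two hydrogens and no other substituent. C9 bears one hydrogen and the carbonyl carbon of a ketone, and the other side of that ketone is a furan ring, attached through the ring carbon next to the ring oxygen. No bond of the ketone or of the furan ring changes as drawn.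

Two bonds form. The carbon end of the nitrile oxide, C4, joins the methylene end, giving the new bond C4-C7. Its oxygen end joins the carbon that bears the ketone, giving the new bond O2-C9. C7-C9 drops to a single bond, and C4-N6 drops to a double bond. O2-N6 is drawn single on both sides of the arrow. At the saddle point, the reacting atoms O2, N6, C4, C7 and C9 form a ring of five atoms.

New in the product `O=C(c1ccco1)[C@H:9]1[CH2:7][C:4](Cl)=[N:6][O:2]1` is a five-membered ring with its oxygen and nitrogen side by side and no formal charges. C4 keeps its chlorine, and C9 is a stereocentre that bears O2 and the furyl ketone.

The geometries come from B3LYP-D3(BJ)/def2-SVP; the barriers, electronic energies in the gas phase, count from the complex of the two partners. From the separated molecules this step's barrier at B3LYP-D3(BJ)/def2-SVP reads 0.6 kcal/mol; they first bind to a complex 6.6 kcal/mol below them, and from that complex the barriers here are counted. Keep basis-set superposition in mind: with a double-zeta basis, partners that sit close use each other's basis functions, so the complex and the saddle point both come out a few kcal/mol too low relative to the separated molecules. Between B3LYP-D3(BJ)/def2-SVP and ωB97M-V/def2-TZVP this step's barrier moves by +3.2 kcal/mol: from 7.2 kcal/mol to 10.4 kcal/mol. Eight of ten of the 1,474 steps of its class computed alike show a move between +1.7 kcal/mol and +3.5 kcal/mol, with a median of +2.7 kcal/mol: this step lies inside that span. A next step of this class computed alike: its barrier at B3LYP-D3(BJ)/def2-SVP plus the class's median, give or take 1.0 kcal/mol, is what to expect at ωB97M-V/def2-TZVP: it held in eight of ten or more of these steps. This step's own sum, 9.9 kcal/mol, misses its barrier at ωB97M-V/def2-TZVP by 0.5 kcal/mol: within the allowance; taken as it is, the barrier at B3LYP-D3(BJ)/def2-SVP misses that at ωB97M-V/def2-TZVP by 3.2 kcal/mol; this step is itself among the 1,474 steps counted.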